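The forecaster reasoned, on seeing the two structures side by side, that an ylide with two carbon ends around a positive nitrogen would add across the alkyne and close a ring. We write the reaction on the board so that the labels are in front of us: `C/[N+:2]([CH2-:9])=[CH:6]\C#N.N#C[C:4]#[CH:8]>>C[N:2]1[CH2:9][CH:8]=[C:4](C#N)[C@H:6]1C#N`. For names, partner A is `[CH2-:9]/[N+:2](C)=[CH:6]/C#N`, which bears N2, C6 and C9, and partner B is `[CH:8]#[C:4]C#N`, which bears C4 and C8. From the drawing alone we can read what has to happen. C6-C4 forms and C9-C8 forms, and the product is a five-membered ring that holds one nitrogen. C9 is a methylene end with the formal negative charge, and C6 bears a cyano group. On the alkyne, C4 bears the cyano group and C8 bears only a hydrogen.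

Let us follow the forecaster a little further. It reasoned that the bare methylene end would carry the greater share of the negative charge and would be the nucleophilic end. It thought that the cyano group on the other ylide carbon would soak up charge and should make that end less nucleophilic. On the alkyne, the forecaster argued that the cyano group would polarise the triple bond, so that the hydrogen-bearing carbon should be the electrophilic site. The forecaster concluded that the methylene end should attack that site and that the other pair of carbons should come along afterwards. The contact between the methylene end and the terminal alkyne carbon was therefore expected to be the shorter of the two at the saddle point.

On the energy, the forecaster judged that a high-lying dipole and a very electron-poor alkyne should be a well matched pair, so that the barrier should be small. It thought that the cyano group on the ylide would stabilise it somewhat and would push the barrier up a little. It assumed that bending the linear alkyne would cost little. From all this the forecaster expected an early transition state with both forming bonds still long.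

Now we turn to the computed geometry, bond by bond, and we begin with the cyano-bearing pair of carbons. The optimised saddle point has C6-C4 measuring 2.71 Å at the transition state. The forecast of 2.55 Å for C6-C4 is 0.16 Å shorter than the calculated value. At the methylene end, the same structure shows C9-C8 measuring 2.39 Å. For this second contact, the forecast of 2.25 Å for C9-C8 is 0.14 Å shorter than the calculated value and counts as a hit.

How far have the bonds come at this point? We need a convention for that: by bond order is meant the Wiberg bond order in the IAO basis, by charge the IAO charge, at B3LYP-D3(BJ)/def2-SVP. With it, C6-C4 stands at 10% of its change in bond order at the transition state, and C9-C8 stands at 18% of its change in bond order. Over the pair, the two forming bonds have made 14% of their change in bond order on average. As to where the saddle point sits on the path, the blind forecast that the transition state would be early holds: this is an early transition state.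

What holds the two molecules at such distances? We look at the frontier orbitals, where the gap from the HOMO of partner A to the LUMO of partner B at B3LYP-D3(BJ)/def2-SVP, 3.6 eV, is smaller than the gap from the HOMO of partner B to the LUMO of partner A at B3LYP-D3(BJ)/def2-SVP, 7.2 eV. On the flow of charge, partner A has given up 0.17 e of charge at the transition state.

That leaves the height of the saddle point. Our bookkeeping is this: energies are given in electronic energy at ωB97M-V/def2-TZVP//B3LYP-D3(BJ)/def2-SVP in the gas phase, unless something else is named, and a barrier is counted from the separated molecules. We can take the climb apart, and the 3.6 kcal/mol of electronic energy to distort partner A, the 4.5 kcal/mol of electronic energy to distort partner B and the electronic interaction energy of -11.3 kcal/mol between them add up to the barrier of -3.2 kcal/mol in electronic energy above the separated molecules at B3LYP-D3(BJ)/def2-SVP in the gas phase. Next to it on the board, the calculation arrives at a 0.1 kcal/mol barrier in electronic energy above the separated molecules at ωB97M-V/def2-TZVP//B3LYP-D3(BJ)/def2-SVP in the gas phase. On that number, the blind forecast of 7.5 kcal/mol for the barrier in electronic energy above the separated molecules at ωB97M-V/def2-TZVP//B3LYP-D3(BJ)/def2-SVP in the gas phase lies 7.4 kcal/mol over the calculated value.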